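`Br[C:6]([CH:4]=[CH2:1])=[CH2:7].CC/[CH:9]=[N:5]/C`

Question: what does replacing the bromine on C6 by an acetyl group do to the barrier of this ring closure, and what differs at the transition state?

Both reactions join the imine `CC/[CH:9]=[N:5]/C`, with an ethyl group on C9 and a methyl group on N5, to a diene that bears one group on C6. That group is bromine in the bromo member, drawn as `Br[C:6]([CH:4]=[CH2:1])=[CH2:7].CC/[CH:9]=[N:5]/C>>CC[C@H:9]1[CH2:7][C:6](Br)=[CH:4][CH2:1][N:5]1C`, and an acetyl group in the acetyl member, whose diene is `[CH2:1]=[CH:4][C:6](=[CH2:7])C(C)=O`. C6 gains no new bond of its own, and it stands next to C7. Two bonds form: C7-C9, at the carbon beside the changed group, and C1-N5, at the other end of the diene. C9-N5, C1-C4 and C6-C7 drop to single bonds and C6-C4 rises to a double bond.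

The forecaster reasoned that a neutral imine would need a diene made electrophilic enough to engage it. The forecaster thought that an acetyl group conjugated to the diene would do this by pulling electron density out of the pi system. The forecaster judged that bromine would withdraw only inductively, and that its lone pairs would push back into the diene. The forecaster assumed that both members would need a similar cost to prepare the two partners. The forecaster concluded that the acetyl member would have the lower barrier, and it guessed a figure for the gap as well.

Here the level is ωB97M-V/def2-TZVP//B3LYP-D3(BJ)/def2-SVP in the gas phase, energies are told in electronic energy and a barrier is measured from the separated molecules, save where something else is named. The members are compared by their endo transition states, and the exo ones are left out. The blind forecast that the acetyl member would have the lower barrier holds: the barrier in electronic energy above the separated molecules at ωB97M-V/def2-TZVP//B3LYP-D3(BJ)/def2-SVP in the gas phase for the bromo member, 25.3 kcal/mol, is higher than that for the acetyl member, 22.6 kcal/mol. On the size of the effect, the blind forecast of 3.0 kcal/mol for the gap by which the acetyl member would lie below the other, both barriers taken in electronic energy above the separated molecules at ωB97M-V/def2-TZVP//B3LYP-D3(BJ)/def2-SVP in the gas phase, came out 0.3 kcal/mol too large, which counts as a hit. In the calculation, the barrier in electronic energy above the separated molecules at ωB97M-V/def2-TZVP//B3LYP-D3(BJ)/def2-SVP in the gas phase of the acetyl member lies 2.7 kcal/mol below that of the bromo member.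

The transition states come next. By bond order is meant the Wiberg bond order in the IAO basis, by charge the IAO charge, at B3LYP-D3(BJ)/def2-SVP. As for the place of the saddle point on the path, the transition state is early in both members. How far have the two forming bonds come? At the transition state of the acetyl member, C1-N5 and C7-C9 are about equally far along. How evenly do the bonds change in each member? The synchronicity at the transition state of the bromo member, 0.90, is smaller than that at the transition state of the acetyl member, 0.99. Across the pair, the two members are about the same in the mean share of their change in bond order that the two forming bonds have made, the charge on C1, the charge on C9 and the charge on N5, all at the transition state.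

The step ends at `CC[C@H:9]1[CH2:7][C:6](Br)=[CH:4][CH2:1][N:5]1C` and `CC[C@@H:9]1[CH2:7][C:6](C(C)=O)=[CH:4][CH2:1][N:5]1C`, each with a six-membered ring closed through N5. Across the whole step, the reaction energy in electronic energy between the separate, relaxed molecules of the two sides at ωB97M-V/def2-TZVP//B3LYP-D3(BJ)/def2-SVP in the gas phase for the bromo member, -34.0 kcal/mol, is higher than that for the acetyl member, -37.5 kcal/mol.

The atom beside the changed group remains. At C7, the charge on C7 at the transition state of the acetyl member, -0.28 e, is more positive than that at the transition state of the bromo member, -0.33 e.

Does the charge on C7 go along with the barrier here?

In this pair the lower barrier in electronic energy above the separated molecules at ωB97M-V/def2-TZVP//B3LYP-D3(BJ)/def2-SVP in the gas phase goes with the less negative charge on C7 at the transition state.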